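Groups first, read off the drawing `O=[C:2]1[CH2:3][C@@:1](C2OCCO2)(C(F)(F)F)[O:9]1>>O=[C:2]=[O:9].FC(F)(F)[C:1](C1OCCO1)=[CH2:3]`: C1 carries a trifluoromethyl group and a dioxolane ring, attached through the ring carbon between its two oxygens, while C3 is a methylene and C2 carries the carbonyl oxygen.

As drawn, from left to right, this step is a loss of carbon dioxide from a beta-lactone ([2+2] cycloreversion to an alkene).

The left side is one molecule, `O=[C:2]1[CH2:3][C@@:1](C2OCCO2)(C(F)(F)F)[O:9]1`, built on a four-membered ring. The atoms of that ring are C1, C3, C2 and O9, and C1 is drawn there as a stereocentre with a defined configuration. The right side is two molecules. One is carbon dioxide, `O=[C:2]=[O:9]`, made of C2, O9 and the carbonyl oxygen. The other is the alkene `[CH2:3]=[C:1](C1OCCO1)C(F)(F)F`, with C1 and C3 as its double-bonded carbons and C3 as the methylene end. Two bonds break: C3-C2, which joins the methylene to the carbonyl carbon, and C1-O9, which joins the substituted carbon to the ring oxygen. No new pair of atoms gets bonded. Instead, C3-C1 rises to a double bond, and O9-C2 rises to a double bond, which leaves C2 with two double bonds to oxygen. On the right side, C1 is no longer a stereocentre.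

The class is one in which one molecule becomes two; each reaction energy is the difference between the separate, relaxed molecules of the two sides: what the product side has, less what the reactant side has; the level is B3LYP-D3(BJ)/def2-SVP in the gas phase, for geometries and harmonic frequencies too; each species counts as an ideal gas at 1 atm, 298.15 K.

The correction of this step is -13.6 kcal/mol: its reaction energy is -7.2 kcal/mol in electronic energy and -20.8 kcal/mol in free energy.

The entropy term alone comes to -12.0 kcal/mol: two molecules move and turn freely where one did, and what was vibration is now free motion; zero-point energy and thermal enthalpy make up the other -1.6 kcal/mol of the correction.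

Leaving the class aside and counting all 8,144 computed steps in which one molecule becomes two, none larger than 24 non-hydrogen atoms, around a median of -15.1 kcal/mol, four in five of the corrections lie from -17.1 kcal/mol to -13.3 kcal/mol; where no class is known, take 15.1 kcal/mol off the electronic reaction energy and keep a margin of 2.0 kcal/mol. That margin comes from the steps counted, most of which lose a small molecule, and does not hold for every class: many steps that split a molecule take off about 18 kcal/mol.

The 172 steps counted for this class have their median correction at -13.4 kcal/mol, and four in five of the corrections lie between -14.3 kcal/mol and -13.1 kcal/mol; this step's own correction lies inside that range.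

The finer rule puts the reaction energy in free energy of a further step of the class at its electronic reaction energy less 13.4 kcal/mol, margin 0.9 kcal/mol (how far that range reaches from its median); a margin here is on the correction alone, not on the reaction energy's own accuracy.

This step by the coarser rule: -22.3 kcal/mol, against -20.8 kcal/mol from the calculation, a gap of 1.5 kcal/mol, inside that rule's margin of 2.0 kcal/mol.

With the class known, -7.2 kcal/mol less 13.4 kcal/mol comes to -20.6 kcal/mol, which leaves 0.2 kcal/mol to the computed -20.8 kcal/mol, inside the class's margin of 0.9 kcal/mol; the nearer estimate is the class's.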